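The forecaster had the two drawn structures, the list of bonds that change, and the method to be used. It had no energy, no geometry and no bond order from the calculation itself.

The reactant is `[H]/N=[CH:9]\[C:1](=N\[H])[C:5](O)=[CH2:6]` and the product is `[H]/N=[CH:9]\[CH2:6][C:5](O)=[C:1]=N`. Read off the drawings, C9 is the carbon of an imine group, and it starts out attached to C1. C1 carries an imine nitrogen of its own and is joined to C5, the carbon that bears the hydroxyl group. C5 in turn is doubly bonded to the terminal methylene C6. In the product C9 is attached to C6. C1-C9 breaks and C9-C6 forms, so the imine-bearing carbon moves from one end of the three-carbon unit C1, C5, C6 to the other. The reacting atoms C9, C1, C5 and C6 make up a ring of four atoms at the transition state.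

The forecaster reasoned that moving a carbon group across such a three-carbon frame by heat alone should be intrinsically difficult. It pictured C9 bridging the frame, and it expected both partial bonds to be stretched and weak there. In the forecaster's view the imine on C9 could lend only a little delocalisation to the bridging region. The forecaster thought that the hydroxyl and imine groups on the frame would help the new bond at C6, but it judged that they would open no easier route. The forecaster expected a bridged shift of this type to look roughly symmetric in its two partial bonds, with the new bond somewhat the more stretched of the pair. The forecaster concluded that the transition state should be central.

Now to the geometry of the saddle point. The optimised structure has a C9-C6 distance of 2.04 Å at the transition state. The forecast of 2.12 Å for C9-C6 is 0.08 Å longer than the calculated value and counts as a hit. For the bond that C9 leaves, the calculation finds a C1-C9 distance of 2.05 Å, against a C1-C9 distance of 1.50 Å at the reactant end of the path. On this second distance, the blind forecast of 2.05 Å for C1-C9 at the transition state is exactly the calculated value and counts as a hit.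

How far have the two bonds come at that point? A word on definitions: bond orders are Wiberg bond orders in the IAO basis and charges are IAO charges, at B3LYP-D3(BJ)/def2-SVP. By that measure C9-C6 has covered 40% of the way to its product bond order at the transition state, and C1-C9 has covered 66% of the way to its product bond order. Across the pair, the two forming and breaking bonds have made 53% of their change in bond order on average. As for where the saddle point lies on the path, the blind forecast that the transition state would be central holds: the transition state is central.

What remains is the height of the climb. The convention for energies is this: barriers are counted from the minimum at the reactant end of the path; unless something else is named they are given in electronic energy, in the gas phase, at M06-2X/def2-TZVP//B3LYP-D3(BJ)/def2-SVP. The shift of C9 comes out with a barrier of 89.5 kcal/mol in electronic energy above the minimum at the reactant end of the path at M06-2X/def2-TZVP//B3LYP-D3(BJ)/def2-SVP in the gas phase. Regarding that height, the blind forecast of 48.0 kcal/mol for the barrier in electronic energy above the minimum at the reactant end of the path at M06-2X/def2-TZVP//B3LYP-D3(BJ)/def2-SVP in the gas phase lies 41.5 kcal/mol under the calculated value.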